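Notes to self on `C1COC([C:4]([CH2:5][O:7][CH:6]=[CH2:8])=[CH2:1])O1>>C1COC([C:4](=[CH2:5])[CH2:1][CH2:8][CH:6]=[O:7])O1`. Start with what sits where. O7 joins a vinyl part, C6 with its terminal methylene C8, to an allyl part, the methylene C5 attached to C4, which carries the terminal methylene C1. C4 also bears a cyclic acetal, a ring of five atoms with two oxygens. C1, C5, C6 and C8 carry hydrogens only. Going from `[CH2:8]=[CH:6][O:7][CH2:5][C:4](=[CH2:1])C1OCCO1` to `[CH2:5]=[C:4]([CH2:1][CH2:8][CH:6]=[O:7])C1OCCO1`, C8-C1 forms and O7-C5 breaks. C6-O7 rises to a double bond, giving an aldehyde, and C5-C4 rises to a double bond. C8-C6 drops to a single bond, and C4-C1 drops to a single bond. At the transition state the reacting atoms form a ring of six atoms, in a chair shape.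

What would one say from the drawing alone? The forecaster reasoned that the acetal on C4 neither conjugates strongly with the developing double bond nor stands on a forming or breaking bond. It reasoned that the group mainly stabilises the new alkene of the product (probably a mistake, as the group sits on a similar alkene in the reactant too), so the barrier should come out somewhat under that of an unsubstituted allyl vinyl ether. For the reaction energy the forecaster argued that the gain of a carbonyl double bond should outweigh the rest of the bond trade, so the step was expected to run strongly downhill. The forecaster mistakenly thought that the product alkene is more substituted than the one lost (in fact C5-C4 and the C4-C1 alkene it replaces are equally substituted), and so expected a slight addition to the energy released.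

Now the numbers, convention up front: barriers are counted from the reactant at its lowest located minimum; unless something else is named they are given in electronic energy, in the gas phase, at ωB97M-V/def2-TZVP//B3LYP-D3(BJ)/def2-SVP. For this saddle point the calculation gives a barrier of 31.9 kcal/mol in electronic energy above the reactant at its lowest located minimum at ωB97M-V/def2-TZVP//B3LYP-D3(BJ)/def2-SVP in the gas phase. On the height of the climb, the blind forecast of 27.0 kcal/mol for the barrier in electronic energy above the reactant at its lowest located minimum at ωB97M-V/def2-TZVP//B3LYP-D3(BJ)/def2-SVP in the gas phase lies 4.9 kcal/mol under the calculated value. The energy balance of the two sides is a reaction energy of -18.1 kcal/mol in electronic energy between the separate, relaxed molecules of the two sides at ωB97M-V/def2-TZVP//B3LYP-D3(BJ)/def2-SVP in the gas phase. The blind forecast of -19.0 kcal/mol for the reaction energy in electronic energy between the separate, relaxed molecules of the two sides at ωB97M-V/def2-TZVP//B3LYP-D3(BJ)/def2-SVP in the gas phase lies 0.9 kcal/mol under the calculated value and counts as a hit.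

Next, the starting point of the count. Taking the other zero on offer, the same saddle point has a barrier of 31.2 kcal/mol in electronic energy above the minimum at the reactant end of the path at ωB97M-V/def2-TZVP//B3LYP-D3(BJ)/def2-SVP in the gas phase.

Then the level of theory, with the geometries kept fixed: on the geometries optimised at B3LYP-D3(BJ)/def2-SVP, the saddle point's and those of the minima on both sides, the barrier in electronic energy above the reactant at its lowest located minimum in the gas phase comes to 25.6 kcal/mol at B3LYP-D3(BJ)/def2-SVP, 31.5 kcal/mol at M06-2X/6-31G(d), 33.2 kcal/mol at M06-2X/def2-TZVP, 28.6 kcal/mol at PBE0-D3(BJ)/def2-TZVP and 31.9 kcal/mol at ωB97M-V/def2-TZVP. Against the geometry's own level, going from B3LYP-D3(BJ)/def2-SVP to PBE0-D3(BJ)/def2-TZVP//B3LYP-D3(BJ)/def2-SVP, in electronic energy in the gas phase, raises the barrier, counted from the reactant at its lowest located minimum, by 3.1 kcal/mol. Likewise, going from B3LYP-D3(BJ)/def2-SVP to M06-2X/6-31G(d)//B3LYP-D3(BJ)/def2-SVP, in electronic energy in the gas phase, raises the barrier, counted from the reactant at its lowest located minimum, by 5.9 kcal/mol. With the other basis set, going from B3LYP-D3(BJ)/def2-SVP to M06-2X/def2-TZVP//B3LYP-D3(BJ)/def2-SVP, in electronic energy in the gas phase, raises the barrier, counted from the reactant at its lowest located minimum, by 7.7 kcal/mol.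

Solvent models come at the end. For toluene, going from the gas phase to a conductor-like polarizable continuum model of toluene at B3LYP-D3(BJ)/def2-SVP, in electronic energy, moves the barrier, counted from the reactant at its lowest located minimum, by 0.1 kcal/mol, which counts as about the same, and going from the gas phase to the SMD (solvation model based on density) continuum model of toluene at B3LYP-D3(BJ)/def2-SVP, in electronic energy, moves the barrier, counted from the reactant at its lowest located minimum, by 0.3 kcal/mol, which counts as about the same. For acetonitrile, going from the gas phase to a conductor-like polarizable continuum model of acetonitrile at B3LYP-D3(BJ)/def2-SVP, in electronic energy, moves the barrier, counted from the reactant at its lowest located minimum, by 0.2 kcal/mol, which counts as about the same, and going from the gas phase to the SMD (solvation model based on density) continuum model of acetonitrile at B3LYP-D3(BJ)/def2-SVP, in electronic energy, moves the barrier, counted from the reactant at its lowest located minimum, by 0.2 kcal/mol, which counts as about the same.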